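The bonds to be made and broken are read from `C[C:4]([CH3:1])=[CH:8][N-:6][N+:10]#[C:7]C(F)F>>C[C:4](=[CH2:1])/[CH:8]=[N:6]\[N:10]=[CH:7]\C(F)F`: H1-C7 forms and H1-C1 breaks. As drawn, from left to right, this step is a [1,6] shift of hydrogen from a methyl group, cis to the dipole on the far carbon of the vinyl group, to the nitrile carbon of an N-vinyl nitrile imine, giving an azine. This shift is one of two rival steps of this nitrile imine, and this calculation does not show it to beat the other, ring closure to a 4H-pyrazole.

The reactant is neutral overall and is drawn with two formal charges, negative on N6 and positive on N10. The product is an open chain drawn with no formal charge. One bond forms and one breaks, and H1 is the atom common to both. C1 and C7 are the two ends of a six-atom chain that runs C1, C4, C8, N6, N10, C7, and no bond forms between those two ends. In the reactant, H1 is one of the three hydrogens of the methyl carbon C1. C7 bears the difluoromethyl group and, in the reactant, no hydrogen. In the product, H1 is the one hydrogen on C7, and the triple bond drawn from N10 to C7 has become a double bond. C1 is a methylene end in the product, where C1-C4 rises to a double bond. The double bond drawn in the reactant between C4 and C8 is gone: C4-C8 drops to a single bond, and C8-N6 rises to a double bond. Along the product's chain, three double bonds alternate with single bonds.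

The class is one in which one molecule becomes another; both reaction energies are taken between the reactant and the product, each at its lowest located minimum, the reactant side's energy being taken off the product side's; a single level serves throughout, B3LYP-D3(BJ)/def2-SVP in the gas phase, for geometries and harmonic frequencies too. In electronic energy the reaction energy is -22.1 kcal/mol, with zero-point energy -21.4 kcal/mol: this step's correction comes to +0.7 kcal/mol. The correction is a change in zero-point energy, the energy that every vibration keeps even at absolute zero: as many molecules leave as entered, and what changes is how stiff the vibrations are. For the 17,607 computed steps of whatever class in which one molecule becomes another, the largest with 26 non-hydrogen atoms, the corrections have 0.0 kcal/mol as their median, and four in five of them lie from -0.9 kcal/mol to +1.9 kcal/mol; where no class is known, the rule by the count of molecules adds nothing to the electronic reaction energy; keep a margin of 1.9 kcal/mol. Narrowed to this class (99 counted steps) the median correction is +0.7 kcal/mol and four in five fall between +0.3 kcal/mol and +1.0 kcal/mol; the step told here stands inside that range. With the class known, add 0.7 kcal/mol to a further step's electronic reaction energy to get the one with zero-point energy, with a margin of 0.4 kcal/mol, and at least four in five of the counted corrections lie that near the median; neither margin says how accurate a reaction energy is at this level: each measures the spread of the correction; a class whose margin is over half of its median (0.4 kcal/mol on 0.7 kcal/mol) settles the correction's sign in four cases of five and leaves its size between +0.3 kcal/mol and +1.0 kcal/mol: the sign carries over, the amount does not. Here the rule by the count of molecules leaves -22.1 kcal/mol as it stands, and the calculation gives -21.4 kcal/mol: a gap of 0.7 kcal/mol, inside that rule's margin of 1.9 kcal/mol. The class's rule on this step: -22.1 kcal/mol plus 0.7 kcal/mol gives -21.4 kcal/mol, which is the computed value to the tenth; the nearer estimate is the class's.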